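Which groups sit on the ring? In `C[n:3]1[n:4][n:1][c:6](C(F)(F)F)[n:8]1` a methyl group stands on N3 and a trifluoromethyl group on C6. The ring has five atoms, four nitrogens and one carbon. N8 lies between the two substituted atoms, bonded to both N3 and C6. On the other side of the ring, N4 and N1 are bonded to each other, with N4 attached to N3 and N1 attached to C6.

What does the step do to this ring? As drawn, the step is `C[n:3]1[n:4][n:1][c:6](C(F)(F)F)[n:8]1>>C[N-:3][N+:8]#[C:6]C(F)(F)F.[N:4]#[N:1]`. C6-N1 and N3-N4 break, and N4 and N1 leave as a dinitrogen molecule, `N#N`. The other three ring atoms remain as an open chain, `C[N-:3][N+:8]#[C:6]C(F)(F)F`, in the order N3, N8, C6, with the methyl group still on N3 and the trifluoromethyl group still on C6.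

How are the fragments drawn? N4-N1 is drawn as a triple bond in the dinitrogen molecule. C6-N8 is drawn as a triple bond in the chain, and N8-N3 is drawn as a single bond. The chain bears a formal negative charge on N3 and a formal positive charge on N8. The ring as drawn bears no formal charges, so both formal charges of the chain arise in this step.

Does any new connection arise? The ring has five bonds. Two of them break, and the atoms of the other three stay connected. Every bond drawn in the products joins atoms that are already neighbours in the ring, so the step forms no new connection between atoms.

How high is the saddle point between the ring and the two fragments?

No structure was relaxed in a solvent: each number there rests on single points at the gas-phase geometries and is set against the gas phase; energies are electronic, at B3LYP-D3(BJ)/def2-SVP, the barrier counted from the minimum at the reactant end of the path; 0.5 kcal/mol or less counts as about the same. The calculation finds a barrier of 45.1 kcal/mol in the gas phase. Acetonitrile raises the barrier by 4.1 kcal/mol in the conductor-like model and raises it by 5.3 kcal/mol in SMD. Toluene raises the barrier by 2.3 kcal/mol in the conductor-like model and raises it by 3.0 kcal/mol in SMD. In the conductor-like model the barrier comes out 1.8 kcal/mol higher in acetonitrile than in toluene.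

What happens to the charges on the reacting atoms?

Charges are IAO charges. The labelled atoms are the ring atoms N3, N4, N1, C6 and N8 as drawn: C6-N1 and N3-N4 break, while C6-N8, N4-N1 and N8-N3 change in bond order. The labelled atoms bear 0.52 e less charge, whatever its sign, at the transition state than at the reactant end of the path. Of every 100 steps computed alike whose labelled atoms bear over 0.10 e less charge, signs aside, at the transition state, acetonitrile in the conductor-like model lowers the barrier in 31, leaves it about the same in 37 and raises it in 32: this step is one of the 32 with the higher barrier; in SMD acetonitrile raises this step's barrier.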